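`[BH3-:4][NH3+:1].N#CC[N:7]=[CH2:8]>>[BH2:4][NH2:1].N#CC[NH:7][CH3:8]`

`[BH3-:4][NH3+:1].c1coc([N:7]=[CH2:8])c1>>[BH2:4][NH2:1].c1coc([NH:7][CH3:8])c1`

One class holds both reactions shown: taken from left to right as drawn, either one is a transfer of two hydrogens from an amine borane to an imine.

The single change between the two structures is the group on N7: a cyanomethyl group, bonded through its methylene carbon, in the cyanomethyl member, and a 2-furyl group, bonded through the ring carbon next to the ring oxygen, in the 2-furyl member. The left-hand side of each reaction holds two molecules: the amine borane, with formal charges on B4 and N1, and the imine, in which N7 is doubly bonded to the terminal carbon C8. The right-hand side holds a neutral boron-nitrogen molecule, in which B4 and N1 each carry two hydrogens, and an amine with a methyl carbon at C8. In both members, H1-N7 and H4-C8 form, H1-N1 and B4-H4 break, and C8-N7 drops to a single bond. On both sides of each reaction the group stands on N7, an atom whose bonds change.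

One definition serves both members: right-hand side less left-hand side, taken between the separate, relaxed molecules of the two sides; neither kind of energy has structures of its own: structures and harmonic frequencies are those of B3LYP-D3(BJ)/def2-SVP; the four reaction energies are computed at B3LYP-D3(BJ)/def2-SVP for the gas phase; lower means further towards the negative; at 1.0 kcal/mol or less apart, two reaction energies are too close to call; in the free energies the temperature is 298.15 K and each molecule is an ideal gas at 1 atm.

For the reaction energy in electronic energy the calculation returns -35.3 kcal/mol for the cyanomethyl member and -30.9 kcal/mol for the 2-furyl member; the difference comes to 4.4 kcal/mol, and the lower value belongs to the cyanomethyl member.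

The cyanomethyl member has a reaction energy of -33.5 kcal/mol in free energy, the 2-furyl member one of -29.8 kcal/mol; the cyanomethyl member's reaction energy is the lower of the two, by 3.7 kcal/mol.

Run the 2-furyl member's reaction forwards and the cyanomethyl member's backwards, on paper: the energy of that exchange is the 2-furyl member's reaction energy less the cyanomethyl member's.

From electronic energy to free energy, +1.8 kcal/mol is the shift of the cyanomethyl member's reaction energy and +1.1 kcal/mol that of the 2-furyl member's; the difference between the two changes by 0.7 kcal/mol, from +4.4 kcal/mol to +3.7 kcal/mol.

In this class, where 151 pairs of 125 reactions are counted, 0.4 kcal/mol is the median size of a difference's change, 2.0 kcal/mol that of a reaction energy's shift; in eight pairs out of ten the change is 0.8 kcal/mol or less; a lower member can be named in electronic energy in 95 pairs: in free energy the same member is lower in 83, the other in none, and the call is too close in 12; that count includes this pair.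

Given a further pair from this class, estimate the difference in free energy by the one in electronic energy; eight times out of ten the two lie within 0.8 kcal/mol; of the 95 ranked pairs the ranking survives in 83; for a single reaction energy the median shift is 2.0 kcal/mol, two times the difference's 0.4 kcal/mol or more; whether the harmonic treatment is right in itself, these counts do not say.

Carried over unchanged, this pair's difference would be off by 0.7 kcal/mol, within the 0.8 kcal/mol allowed; the cyanomethyl member stays the lower member, in electronic energy and in free energy.

How often such an estimate holds was counted on some computed cases of the class; for further cases it may hold less often.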